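`c1ccc([C:4]#[N+:3][N-:7][C:1](c2cccnc2)=[CH2:6])cc1>>c1ccc([C:4]2=[N:3][N:7]=[C:1](c3cccnc3)[CH2:6]2)cc1`

`CC(C)O[C:1](=[CH2:6])[N-:7][N+:3]#[C:4]c1ccccc1>>CC(C)O[C:1]1=[N:7][N:3]=[C:4](c2ccccc2)[CH2:6]1`

The two reactions drawn here belong to one class: read from left to right, each is a 1,5-electrocyclisation of an N-vinyl nitrile imine.

Same in both: a phenyl ring on C4 and an open chain of five atoms running C4, N3, N7, C1, C6. In each reactant C4 and N3 are triply bonded, N3 carries the formal plus charge, N7 carries the formal minus charge, and C1 is doubly bonded to C6, a terminal methylene. The change is one ring closure: C4-C6 forms and joins the two ends of the chain. No bond breaks as drawn. In the same step C4-N3 drops to a double bond, C1-C6 drops to a single bond, and N7-C1 rises to a double bond.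

The one changed group sits on C1. The 3-pyridyl member has a pyridine ring bonded there through a ring carbon, with one further ring carbon between that carbon and the ring nitrogen. The isopropoxy member has an oxygen on C1, and that oxygen carries an isopropyl group. C1 takes no new partner, but two of its bonds change order, and it stands one bond from C6, an end of the new bond. Each product is a neutral five-membered ring of three carbons and two neighbouring nitrogens. Phenyl stays on C4, the changed group stays on C1, and C6 lies between them as the ring methylene.

Electronic energy and the gas phase hold for every barrier here; which barrier is the lower is said only for gaps over 1.0 kcal/mol; a barrier means, for both members, the height above the reactant at its lowest located minimum; each structure is the one optimised at B3LYP-D3(BJ)/def2-SVP, whatever the level of its energy.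

For the 3-pyridyl member the barrier at M06-2X/def2-TZVP is 17.7 kcal/mol, for the isopropoxy member it is 16.8 kcal/mol: 0.9 kcal/mol apart, and so too close to call.

The 3-pyridyl member's barrier stands at 12.8 kcal/mol and the isopropoxy member's at 11.7 kcal/mol at ωB97M-V/def2-TZVP; the isopropoxy member's is the lower by 1.1 kcal/mol.

The 3-pyridyl member's barrier moves by -4.9 kcal/mol from M06-2X/def2-TZVP to ωB97M-V/def2-TZVP, the isopropoxy member's by -5.1 kcal/mol; the gap, the isopropoxy member's barrier less the 3-pyridyl member's, goes from -0.9 kcal/mol to -1.1 kcal/mol: a move of 0.2 kcal/mol.

Taking the counted pairs of the class together, 86 pairs of 59 reactions, the same change of level moves a barrier by 4.9 kcal/mol in the median and a pair's gap by 0.1 kcal/mol, sizes without sign; eight of ten gaps move by 0.3 kcal/mol or less; 25 of the pairs have a gap that is called at M06-2X/def2-TZVP: at ωB97M-V/def2-TZVP the order is kept in 18 of these, turned round in none and too close to call in 7; this pair is one of those counted.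

When a further pair of the class is taken up, the gap at ωB97M-V/def2-TZVP is usually found within 0.3 kcal/mol of the gap at M06-2X/def2-TZVP; against a gap's 0.1 kcal/mol, a barrier's own median move is 4.9 kcal/mol: twice as much or more; these numbers leave aside how near either level comes to the truth.

With 0.2 kcal/mol, the move of this pair's gap lies within the 0.3 kcal/mol that eight of ten keep; at M06-2X/def2-TZVP the two are too close to call; at ωB97M-V/def2-TZVP the isopropoxy member has the lower barrier.

How often such an estimate holds was counted on some computed cases of the class; for further cases it may hold less often.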